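The methoxy member: `C[C:7]#[N+:3][S-:1].CO[C:4]1=[CH:2]CCCC1=O>>CO[C@:4]12C(=O)CCC[C@H:2]1[S:1][N:3]=[C:7]2C`

The methyl member: `C[C:7]#[N+:3][S-:1].C[C:4]1=[CH:2]CCCC1=O>>C[C:7]1=[N:3][S:1][C@@H:2]2CCCC(=O)[C@:4]12C`

One class holds both reactions shown: taken from left to right as drawn, either one is a 1,3-dipolar cycloaddition of a nitrile sulfide to an alkene.

Same in both members: the left-hand side is two molecules. One is the nitrile sulfide, a chain of C7, N3 and S1 with a methyl group on C7, a positive charge on N3 and a negative charge on S1. The other is a six-membered ring ketone whose C4-C2 double bond starts at the ring carbon beside the carbonyl carbon. The right-hand side is one neutral molecule. Two bonds are new: C7-C4 forms and S1-C2 forms. C7-N3 is a triple bond on the left and a double bond on the right; C4-C2 drops to a single bond. No bond is gone outright, but the charges on N3 and S1 are gone. A five-membered ring of C4, C2, S1, N3 and C7 closes, fused to the six-membered ring along C4-C2. One thing differs: the group on C4. The methoxy member has a methoxy group there, joined through its oxygen; the methyl member has a methyl group. On the left-hand side that group sits directly on C4, one end of the double bond. On the right-hand side it sits on C4 as well, now the ring-fusion carbon carrying the new bond to C7.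

Only the kind of energy changes; level and medium stay B3LYP-D3(BJ)/def2-SVP and the gas phase; a difference of 1.0 kcal/mol or less is too close to call; above that, the lower reaction energy is the more negative or less positive one; neither kind of energy has structures of its own: structures and harmonic frequencies are those of B3LYP-D3(BJ)/def2-SVP; a reaction energy is, for both members, the difference between the separate, relaxed molecules of the two sides, left-hand side subtracted from right-hand side; a molecule's zero-point-corrected energy takes in, beside the electronic energy, the energy that its harmonic vibrations keep at absolute zero.

The methoxy member has a reaction energy of -34.1 kcal/mol in electronic energy, the methyl member one of -37.3 kcal/mol, so that the methyl member lies 3.2 kcal/mol lower.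

In the zero-point-corrected energy, -31.2 kcal/mol is computed as the reaction energy of the methoxy member, -33.6 kcal/mol as that of the methyl member: a difference of 2.4 kcal/mol, and the methyl member lies lower.

On paper, the methyl member's reaction forwards and the methoxy member's backwards add up to an exchange, whose energy is the methyl member's reaction energy less the methoxy member's.

The shifts from electronic energy to the zero-point-corrected energy are +2.9 kcal/mol (the methoxy member) and +3.7 kcal/mol (the methyl member): the difference goes from -3.2 kcal/mol to -2.4 kcal/mol, a change of 0.8 kcal/mol.

For this class the count runs over 1,143 pairs, which draw on 638 reactions: one reaction energy shifts by 3.8 kcal/mol and a pair's difference by 0.3 kcal/mol (median sizes); in eight pairs out of ten the difference changes by 0.7 kcal/mol at most; a lower member is named in electronic energy in 887 pairs; in the zero-point-corrected energy that member stays lower in 841, gives way in none, and the call is too close in 46; this pair was itself counted for the class.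

If a further pair from the class is to be judged, the difference in electronic energy is kept as the estimate in the zero-point-corrected energy, with 0.7 kcal/mol either way covering eight cases out of ten; of the 887 ranked pairs the ranking survives in 841; single reaction energies are shifted at least twice as much, 3.8 kcal/mol against 0.3 kcal/mol in the median; what is measured is the change of the kind of energy, not the error of the harmonic treatment.

The rule, applied to this pair, misses by 0.8 kcal/mol, outside the 0.7 kcal/mol allowed; and the methyl member keeps the lower reaction energy from electronic energy to the zero-point-corrected energy.

How often such an estimate holds was counted on some computed cases of the class; for further cases it may hold less often.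

On the same geometries the more reliable ωB97M-V/def2-TZVP gives electronic reaction energies of -42.1 kcal/mol for the methoxy member and -45.2 kcal/mol for the methyl member.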